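Let us start with what the forecaster could see, and what not. It had the two drawn molecules, the bonds that change, the level and the medium. It had no number of the calculation. You are in the same position for the next minute, so look at the drawing with me: `CC(=O)[C:3]#[N+:9][O-:4].C[CH:8]=[CH2:1]>>CC(=O)[C:3]1=[N:9][O:4][CH2:1][C@H:8]1C`.

What do the structures say by themselves? Partner A is `CC(=O)[C:3]#[N+:9][O-:4]`, which bears C3, O4 and N9, and partner B is `[CH2:1]=[CH:8]C`, which bears C1 and C8. In partner A an acetyl group stands on C3, and C3, N9 and O4 follow one another in a chain. In partner B a methyl group stands on C8, and C1 is the methylene end. C3-C8 forms and O4-C1 forms, so a ring closes, and the drawn product is a ring of five atoms with the methyl group on C8 next to the carbon that carries the acetyl group.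

Now the reasoning from the drawing alone. The forecaster reasoned that the acetyl group would pull the empty orbital of the three-atom partner down, so that the filled orbital of the alkene would be the one that counts. It thought that additions of this kind should cost little to begin with. The forecaster argued that the acetyl group would take something off that cost, while it expected the methyl group to put a trifle back. On the new bonds, it expected the carbon-carbon contact to be the tighter of the two at the saddle point, and it expected the oxygen end to stand only slightly further out. The forecaster judged that a pi bond and a dipole traded for two sigma bonds and a ring should release a great deal of energy, and it concluded that the transition state would therefore come early.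

So much for the drawing; what does the optimised saddle point look like? The reacting atoms form a ring of five atoms there, and the path runs in one stage. Take the carbon-carbon contact to begin with: the geometry has a C3-C8 distance of 2.21 Å at the transition state. The forecast of 2.20 Å for C3-C8 was 0.01 Å too short, which counts as a hit. And the oxygen end? There you find an O4-C1 distance of 2.49 Å. For this second contact, the forecast of 2.30 Å for O4-C1 was 0.19 Å too short. For scale, the finished ring shows a C3-C8 distance of 1.51 Å at the product end of the path and an O4-C1 distance of 1.46 Å.

How far have the bonds come, counted by electrons and not by distance? A word on the bookkeeping: the charges are IAO charges and the bond orders are of Wiberg's kind, in the IAO basis, at B3LYP-D3(BJ)/def2-SVP. By that count C3-C8 has made 28% of its change in bond order at the transition state, and O4-C1 has made 19% of its change in bond order. Put into one figure, the two forming bonds have made 23% of their change in bond order on average. As to where the saddle point lies on the path, the blind forecast that the transition state would be early holds: the transition state is early.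

That leaves the energies, and you need the convention before any of them: unless something else is named, an energy here is an electronic energy at ωB97M-V/def2-TZVP on geometries from B3LYP-D3(BJ)/def2-SVP in the gas phase, and a barrier is counted from the separated molecules. What does the ring closure give back? The two sides of the equation are joined by a reaction energy in electronic energy between the separate, relaxed molecules of the two sides at ωB97M-V/def2-TZVP//B3LYP-D3(BJ)/def2-SVP in the gas phase that comes to -53.5 kcal/mol. And how high is the climb? The saddle point stands for an 11.1 kcal/mol barrier in electronic energy above the separated molecules at ωB97M-V/def2-TZVP//B3LYP-D3(BJ)/def2-SVP in the gas phase. The blind forecast of 11.0 kcal/mol for the barrier in electronic energy above the separated molecules at ωB97M-V/def2-TZVP//B3LYP-D3(BJ)/def2-SVP in the gas phase was 0.1 kcal/mol too low, which counts as a hit.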